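What has to be broken and made to take `CC(=O)[C@H:5]1[CH:1]=[CH:9][CH2:4][C:6](=O)[O:8]1>>CC(=O)/[CH:5]=[CH:1]/[CH:9]=[CH2:4].O=[C:6]=[O:8]` from the ring on the left to the two molecules on the right?

The step drawn here, read from left to right, is a retro-hetero-Diels-Alder loss of carbon dioxide from a 3,6-dihydro-2-pyranone to a diene.

C4-C6 and C5-O8 are the two bonds that break, and no bond forms between atoms that were apart. The reactant `CC(=O)[C@H:5]1[CH:1]=[CH:9][CH2:4][C:6](=O)[O:8]1` is a six-membered ring of five carbons and one oxygen, joined in the sequence C5, C1, C9, C4, C6, O8. C6 is a carbonyl carbon: it carries a doubly bonded oxygen outside the ring and O8 inside it. C4 is a methylene group. C5 is a stereocentre with one hydrogen and an acetyl group, and C1 and C9 carry one hydrogen each. C9-C1 is the double bond of the ring, and it drops to a single bond. C4-C9 and C1-C5 each rise to a double bond. That gives the diene `[CH2:4]=[CH:9]/[CH:1]=[CH:5]/C(C)=O`, with C4 as its methylene end and the acetyl group on C5 at its other end; across C1-C5 the acetyl group and C9 stand trans as drawn. O8-C6 rises to a double bond, and C6 leaves with its two oxygens as `O=C=O`.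

Nothing was optimised in a solvent model: the gas-phase geometries are kept, and the energy in such a model is computed on them as they are; barriers are told in electronic energy, at B3LYP-D3(BJ)/def2-SVP; the zero of every barrier is the reactant at its lowest located minimum. The barrier of this step is 37.6 kcal/mol in the gas phase, 35.6 kcal/mol in a conductor-like polarizable continuum model of acetonitrile; that makes a shift of -2.0 kcal/mol. Among the steps counted for the class, 493 in all, the median of the shifts is -2.4 kcal/mol, and -4.2 kcal/mol to -0.8 kcal/mol is the span of eight in ten; this step belongs to those counted and lies within that span. Turning to a further step of this class, the barrier in the conductor-like model of acetonitrile is estimated as the one in the gas phase less 2.4 kcal/mol; the margin that goes with the estimate is 1.8 kcal/mol, the farthest that the span runs from its median; no error of a continuum model is in that margin, only the spread of the shift; with 1.8 kcal/mol of margin on 2.4 kcal/mol, eight cases of ten share the sign of the shift, while its size runs from -4.2 kcal/mol to -0.8 kcal/mol. On the present step 37.6 kcal/mol less 2.4 kcal/mol comes out at 35.2 kcal/mol; in the conductor-like model of acetonitrile the calculation finds 35.6 kcal/mol, so that 0.4 kcal/mol lies between the two, inside the margin; without the 2.4 kcal/mol of the rule the gap is 2.0 kcal/mol. This step's gas-phase barrier is better taken from ωB97M-V/def2-TZVP, which on the same geometries gives 44.8 kcal/mol.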